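Student: When someone quotes the barrier of this step, which number do they mean?

Tutor: Let us start with the drawing, `N#C[C:3]1=[CH:7][CH:8]=[CH:4]C1.CC1(C)CC(C)(C)[C:2]1=[S:5]>>CC1(C)CC(C)(C)[C:2]12[C@@:3]1(C#N)C[C@H:4]([CH:8]=[CH:7]1)[S:5]2`. The first molecule is built on a five-membered ring, the second on a four-membered ring. In the first, C3 carries the cyano group and a double bond to C7, while C4 carries a double bond to C8, and a methylene group links C4 back to C3. In the second, C2 carries the double bond to S5, and each of the two ring carbons next to C2 bears two methyl groups.

Two bonds form, C3-C2 and C4-S5. C7-C8 rises to a double bond. C3-C7 drops to a single bond, C8-C4 drops to a single bond, and C2-S5 drops to a single bond. The step drawn here, read from left to right, is a hetero-Diels-Alder reaction of a diene with a thiocarbonyl compound.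

That gives us the questions to ask. How high is the climb to the saddle point? From which starting point is it counted? And what becomes of the climb when the geometries stay fixed and the energy method is replaced?

To keep the count plain, unless the sentence names something else, read every energy as electronic energy at ωB97M-V/def2-TZVP on geometries from B3LYP-D3(BJ)/def2-SVP in the gas phase and every barrier as measured from the separated molecules. The calculation finds a barrier of 17.9 kcal/mol above the separated molecules, in electronic energy at ωB97M-V/def2-TZVP//B3LYP-D3(BJ)/def2-SVP in the gas phase.

The two partners also form a complex, and that complex offers a second starting point. Counted from there, the same saddle point carries a barrier of 24.0 kcal/mol above the complex of the two partners, in electronic energy at ωB97M-V/def2-TZVP//B3LYP-D3(BJ)/def2-SVP in the gas phase.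

How far apart do the two zeros lie for the energies of the optimisation itself? Counted from the complex of the two partners the barrier in electronic energy at B3LYP-D3(BJ)/def2-SVP in the gas phase is 8.6 kcal/mol higher than counted from the separated molecules. One caution: in a basis of this size each partner borrows the other's basis functions once the two are close, which lowers the complex and the transition state by a few kcal/mol against the separated molecules (basis-set superposition).

Now hold the structures still and replace only the energy method. In that comparison, with the saddle point and the minima on both sides kept as optimised at B3LYP-D3(BJ)/def2-SVP, the barrier in electronic energy above the separated molecules in the gas phase comes to 12.8 kcal/mol at B3LYP-D3(BJ)/def2-SVP, 13.5 kcal/mol at B3LYP-D3(BJ)/6-31G(d), 9.9 kcal/mol at PBE0-D3(BJ)/def2-SVP, 12.9 kcal/mol at PBE0-D3(BJ)/def2-TZVP and 17.9 kcal/mol at ωB97M-V/def2-TZVP.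

Each alternative can be set against the energy of the optimisation. Set against B3LYP-D3(BJ)/def2-SVP, B3LYP-D3(BJ)/6-31G(d)//B3LYP-D3(BJ)/def2-SVP moves the barrier, counted from the separated molecules, by 0.7 kcal/mol: the two values count as about the same; both barriers are in electronic energy in the gas phase. Next, set against B3LYP-D3(BJ)/def2-SVP, PBE0-D3(BJ)/def2-SVP//B3LYP-D3(BJ)/def2-SVP lowers the barrier, counted from the separated molecules, by 2.9 kcal/mol; both barriers are in electronic energy in the gas phase. Finally, set against B3LYP-D3(BJ)/def2-SVP, PBE0-D3(BJ)/def2-TZVP//B3LYP-D3(BJ)/def2-SVP moves the barrier, counted from the separated molecules, by 0.1 kcal/mol: the two values count as about the same; both barriers are in electronic energy in the gas phase.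

Where does the step lead? The step shows a reaction energy of -3.6 kcal/mol between the minima at the two ends of the path, in electronic energy at B3LYP-D3(BJ)/def2-SVP in the gas phase. It also shows a reaction energy of -11.1 kcal/mol between the minima at the two ends of the path, in electronic energy at ωB97M-V/def2-TZVP//B3LYP-D3(BJ)/def2-SVP in the gas phase.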